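How close do the two carbons of the new bond stand at the transition state, and how high is the barrier there? The step as drawn is `[C@@H]([CH2:8])(Nc1nccc(n1)-c1c[nH]nc1-c1ccc(cc1)Cl)C.C([CH:9]=[CH2:7])#N>>C(#N)[CH:9][CH2:7][CH2:8][C@H](Nc1nccc(n1)-c1c[nH]nc1-c1ccc(Cl)cc1)C`. The drawing shows an attack of a carbon radical on an alkene that bears an acceptor group. In the substrate, C8 is a methylene carbon that carries the unpaired electron. It stands next to a stereocentre bearing a methyl group and an amino nitrogen, and that nitrogen sits on a pyrimidine ring. In the acrylonitrile, C7 is the unsubstituted methylene end of the alkene, and C9 carries the cyano group. One bond forms, C8-C7, and none breaks. C7-C9 drops to a single bond, and in the product the unpaired electron stands on C9, beside the cyano group.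

Two questions open here. What separation do C8 and C7 have at the transition state? And what length does C7-C9 have in that same structure, compared with the double bond of the reactant and the single bond of the product? The optimised reactant structure has C7-C9 of length 1.33 Å at the reactant end of the path. The saddle point has a C8-C7 length of 2.35 Å in the transition state and C7-C9 at 1.35 Å at the saddle point. On its other side stand C8-C7 at 1.54 Å at the product end of the path and C7-C9 at 1.49 Å at the end of the path.

What does this structure cost in energy? For the numbers that come now, the scale is gas-phase electronic energy, from the partners' complex. OrbMol v2 (a neural network potential) yielded both energies and geometries. The calculation places the saddle point at a barrier of 5.8 kcal/mol. And where does the step finish in energy? The computed answer is a -31.4 kcal/mol reaction energy from one end of the path to the other. A single conformer and arrangement of the partners was followed, and a lower one is not ruled out. The potential aims to copy ωB97M-V with def2-TZVPD.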